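What the forecaster could see was limited to the drawn structures, the bonds marked as changing, and the level and medium at which an answer was wanted; no energy, no length and no bond order of the calculation was available to it. The reaction itself is `[CH2:6]=[CH:9][CH:4]=[CH2:5].O=C1C=CC(=O)[CH:3]=[C:8]1F>>O=C1C=CC(=O)[C@@H:3]2[CH2:5][CH:4]=[CH:9][CH2:6][C@:8]12F`. In the naming used from here on, partner A is `[CH2:6]=[CH:9][CH:4]=[CH2:5]`, which bears C4, C5, C6 and C9, and partner B is `O=C1C=CC(=O)[C:8](F)=[CH:3]1`, which bears C3 and C8. Read off the drawing, C6-C8 forms and C5-C3 forms, so that a new six-membered carbon ring is fused onto the ring of the quinone. C8 carries the fluorine, while C3 carries a hydrogen, and each of the two is attached to a carbonyl carbon. The path treated is the exo one.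

The forecaster reasoned that the two carbonyl groups would make the empty orbital of the quinone easy to reach for the diene. On this ground it expected a barrier below what an alkene without such groups would need. The forecaster thought that the fluorine would alter the electronics only mildly, and that its main effect would be to make C8 less willing to bond at the start. The bond to C3 was therefore expected to be the shorter of the two at the saddle point, and the bond to C8 was expected to be clearly the longer. The forecaster argued that such a partner for the diene should give a transition state close to the reactants, and it guessed an early one.

The geometry is the place to begin with the calculation. The reacting atoms form a ring of six atoms at the saddle point, which is characterised by a single imaginary frequency of 462i cm-1. At the fluorinated carbon the optimised structure has C6-C8 at 2.26 Å at the transition state. On this distance, the forecast of 2.45 Å for C6-C8 came out 0.19 Å too long. At the other end of the diene one finds C5-C3 at 2.23 Å. The forecast of 2.15 Å for C5-C3 came out 0.08 Å too short, which counts as a hit. Set side by side, C6-C8 at the transition state, 2.26 Å, and C5-C3, 2.23 Å, are about the same. The motion across the saddle point can be divided between the two bonds: C6-C8 makes up 50% of the stretching of the two forming bonds in the imaginary mode. For reference, the finished ring has C6-C8 at 1.54 Å at the product end of the path and C5-C3 at 1.53 Å.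

How far the bonding has come is a separate question from the distances, and it needs a convention: the bond orders are of Wiberg's kind, in the IAO basis and the charges are IAO charges, at B3LYP-D3(BJ)/def2-SVP. By that measure C6-C8 has made 33% of its change in bond order at the transition state, and C5-C3 has made 36% of its change in bond order. As to the sequence, along the path C5-C3 and C6-C8 change together, and along the path the bonds change in one stage. The flow of charge between the molecules is also quantified: partner A has given up 0.16 e of charge at the transition state. With regard to the position of the saddle point along the path, the blind forecast that the transition state would be early holds: the transition state is early.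

The frontier orbitals of the two molecules were evaluated as well, and the gap from the HOMO of partner A to the LUMO of partner B at B3LYP-D3(BJ)/def2-SVP, 2.7 eV, is smaller than the gap from the HOMO of partner B to the LUMO of partner A at B3LYP-D3(BJ)/def2-SVP, 6.8 eV.

The energies come next, and their convention is stated once: unless something else is named, an energy here is an electronic energy at ωB97M-V/def2-TZVP on geometries from B3LYP-D3(BJ)/def2-SVP in the gas phase, and a barrier is counted from the separated molecules. A decomposition of the climb is available at the level of the geometries. In it, the electronic distortion energy of partner B at B3LYP-D3(BJ)/def2-SVP in the gas phase, 11.3 kcal/mol, is smaller than that of partner A, 20.4 kcal/mol. Against these two costs stands an electronic interaction energy of -20.3 kcal/mol between the two distorted partners at the transition state at B3LYP-D3(BJ)/def2-SVP in the gas phase. The continuum models of two solvents were tried on the same structures. For the polar one, going from the gas phase to the SMD (solvation model based on density) continuum model of acetonitrile at B3LYP-D3(BJ)/def2-SVP, in electronic energy, lowers the barrier, counted from the separated molecules, by 1.1 kcal/mol. For the other, going from the gas phase to the SMD (solvation model based on density) continuum model of toluene at B3LYP-D3(BJ)/def2-SVP, in electronic energy, moves the barrier, counted from the separated molecules, by 0.1 kcal/mol, which counts as about the same. The overall change is a -46.2 kcal/mol reaction energy in electronic energy between the separate, relaxed molecules of the two sides at ωB97M-V/def2-TZVP//B3LYP-D3(BJ)/def2-SVP in the gas phase. What the height of the barrier is depends on the functional, which limits what any single value shows: keeping the structures of the saddle point and of the minima on both sides as B3LYP-D3(BJ)/def2-SVP gave them, the barrier in electronic energy above the separated molecules in the gas phase is 11.5 kcal/mol at B3LYP-D3(BJ)/def2-SVP, 21.9 kcal/mol at B3LYP/6-31G(d), 16.4 kcal/mol at M06-2X/def2-TZVP, 15.6 kcal/mol at ωB97X-D/def2-SVP and 17.4 kcal/mol at ωB97M-V/def2-TZVP. Regarding the value at the reference level, the blind forecast of 16.0 kcal/mol for the barrier in electronic energy above the separated molecules at ωB97M-V/def2-TZVP//B3LYP-D3(BJ)/def2-SVP in the gas phase came out 1.4 kcal/mol too low, which counts as a hit.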